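The propyl member is drawn as `CCC[C@H:6]1[CH2:9][C:5](=O)[O:7]1>>CCC[CH:6]=[CH2:9].O=[C:5]=[O:7]`, and the methoxycarbonyl member as `COC(=O)[C@H:6]1[CH2:9][C:5](=O)[O:7]1>>COC(=O)[CH:6]=[CH2:9].O=[C:5]=[O:7]`. The pair shown is made of two reactions of a single class: each time, from left to right as drawn, a loss of carbon dioxide from a beta-lactone ([2+2] cycloreversion to an alkene).

The single change between the two structures is the group on C6: a propyl group in the propyl member, a methoxycarbonyl group in the methoxycarbonyl member. The left-hand side of each reaction holds one molecule with a four-membered ring. Its ring atoms are C5, C6, O7 and C9. The right-hand side holds two molecules: carbon dioxide, made up of C5, O7 and the oxygen outside the ring, and an alkene, made up of C6, C9 and the group. In both members, C9-C5 and C6-O7 break, C9-C6 rises to a double bond, and O7-C5 rises to a double bond. The changed group sits directly on C6, an atom whose bonds change, on each side: on the left-hand side C6 is the ring carbon bonded to O7 and C9, and on the right-hand side it is one end of the double bond C9-C6. The propyl member joins its group to C6 through a methylene carbon, the methoxycarbonyl member through a carbonyl carbon.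

Lower means further towards the negative; at 1.0 kcal/mol or less apart, two reaction energies are too close to call; the structures of reactants and products were optimised once, at B3LYP-D3(BJ)/def2-SVP, and both levels use them; for both members the reaction energy is taken between the separate, relaxed molecules of the two sides, right-hand side less left-hand side; neither the kind of energy nor the medium changes: each number is an electronic reaction energy in the gas phase. The propyl member has a reaction energy of -6.9 kcal/mol at B3LYP-D3(BJ)/def2-SVP, the methoxycarbonyl member one of -13.9 kcal/mol, so that the methoxycarbonyl member lies 7.0 kcal/mol lower. The reaction energies at B3LYP-D3(BJ)/def2-TZVP are -12.1 kcal/mol (the propyl member) and -19.2 kcal/mol (the methoxycarbonyl member), so that the methoxycarbonyl member lies 7.1 kcal/mol lower. On paper, the methoxycarbonyl member's reaction forwards and the propyl member's backwards add up to an exchange, whose energy is the methoxycarbonyl member's reaction energy less the propyl member's. On going from B3LYP-D3(BJ)/def2-SVP to B3LYP-D3(BJ)/def2-TZVP the reaction energy of the propyl member shifts by -5.2 kcal/mol, the one of the methoxycarbonyl member by -5.3 kcal/mol; the difference between the two changes by 0.1 kcal/mol, from -7.0 kcal/mol to -7.1 kcal/mol. Within the class (196 counted pairs from 106 reactions), one reaction energy shifts by 5.7 kcal/mol and a pair's difference by 0.3 kcal/mol (median sizes); in eight pairs out of ten the difference changes by 0.6 kcal/mol at most; ranking is possible at B3LYP-D3(BJ)/def2-SVP for 140 pairs: at B3LYP-D3(BJ)/def2-TZVP the ranking comes out the same in 133, opposite in none, too close to call in 7; this pair is one of the pairs counted for the class. In the case of one more pair from this class, take the difference as it stands at B3LYP-D3(BJ)/def2-SVP and use that value at B3LYP-D3(BJ)/def2-TZVP: eight pairs out of ten stay within 0.6 kcal/mol; the lower member stays the lower in 133 of 140 pairs that can be ranked; single reaction energies are shifted at least twice as much, 5.7 kcal/mol against 0.3 kcal/mol in the median; whether either level is right in itself, these counts do not say. For this pair the rule is off by 0.1 kcal/mol, a miss within the 0.6 kcal/mol that covers eight pairs in ten; at B3LYP-D3(BJ)/def2-SVP as at B3LYP-D3(BJ)/def2-TZVP, the lower reaction energy belongs to the methoxycarbonyl member.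

How often such an estimate holds was counted on some computed cases of the class; for further cases it may hold less often.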